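Which bonds have to be made and broken in `O=[C:8]=[CH2:2].FC(F)[C:4]#[CH:9]>>O=[C:8]1[CH2:2][CH:9]=[C:4]1C(F)F`, with C2-C9 and C8-C4 as the new ones? As drawn, from left to right, this step is a [2+2] cycloaddition of a ketene with an alkyne to a cyclobutenone.

Left side, two molecules. The ketene `O=[C:8]=[CH2:2]` has C8 double-bonded to the methylene carbon C2 and to oxygen. The alkyne `FC(F)[C:4]#[CH:9]` is terminal: C9 carries the hydrogen, C4 carries the difluoromethyl group. Right side, one molecule: the cyclobutenone `O=[C:8]1[CH2:2][CH:9]=[C:4]1C(F)F`, whose ring holds four carbons. C2-C9 forms between the methylene end of the ketene and the hydrogen-bearing alkyne carbon. C8-C4 forms between the carbonyl carbon and the alkyne carbon with the difluoromethyl group. No pair of atoms bonded on the left comes apart. C2-C8 drops to a single bond. C4-C9, a triple bond on the left, is a double bond on the right.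

Geometries, harmonic frequencies and energies are all computed at B3LYP-D3(BJ)/def2-SVP in the gas phase; each reaction energy is the difference between the separate, relaxed molecules of the two sides: what the product side has, less what the reactant side has; throughout this class two molecules become one; 298.15 K, every species an ideal gas at 1 atm; the entropy term means minus the temperature times the entropy of the product side less that of the reactant side, so lost entropy shows as a plus. The correction of this step is +16.6 kcal/mol: its reaction energy is -44.0 kcal/mol in electronic energy and -27.4 kcal/mol in free energy. Two molecules end as one, so free motion has turned into vibration: the entropy term alone comes to +12.8 kcal/mol; the remaining +3.8 kcal/mol of the correction comes from zero-point energy and thermal enthalpy. Over all 30,148 computed steps in which two molecules become one, whatever their class, none larger than 28 non-hydrogen atoms, the median of the corrections is +18.1 kcal/mol and four in five fall between +16.0 kcal/mol and +19.8 kcal/mol; where no class is known, the rule by the count of molecules serves: add 18.1 kcal/mol to the electronic reaction energy and keep a margin of 2.1 kcal/mol. The margin is too narrow for some kinds of joining, though, whose correction is only about 15 kcal/mol. +16.4 kcal/mol is the median correction of 108 counted steps of this one class; four in five of them lie from +15.1 kcal/mol to +18.1 kcal/mol; this step's own correction lies inside that range. Knowing the class sharpens the estimate: add 16.4 kcal/mol to the electronic reaction energy of a further step to reach the one in free energy, margin 1.7 kcal/mol, that range's farthest reach from its median, which covers at least four in five of the counted steps; a margin here is on the correction alone, not on the reaction energy's own accuracy. On this step the rule by the count of molecules gives -25.9 kcal/mol against -27.4 kcal/mol computed: 1.5 kcal/mol apart, inside the count's margin of 2.1 kcal/mol. By the class's rule the estimate is -44.0 kcal/mol plus 16.4 kcal/mol, or -27.6 kcal/mol: a gap of 0.2 kcal/mol to the computed -27.4 kcal/mol, inside that rule's margin of 1.7 kcal/mol; the nearer estimate is the class's.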